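`N#CC[N:2]=[N+:9]=[N-:3].N#C[C:6]#[CH:8]`

Two bonds have to be made: N2-C6 forms and N3-C8 forms. I read that off the labelled reaction, `N#CC[N:2]=[N+:9]=[N-:3].N#C[C:6]#[CH:8]>>N#CC[n:2]1[n:9][n:3][cH:8][c:6]1C#N`.

I sort the molecules. The azide is `N#CC[N:2]=[N+:9]=[N-:3]`. N2 carries the cyanomethyl group, N9 sits in the middle with the positive formal charge, N3 is the terminal nitrogen with the negative one. The alkyne is `N#C[C:6]#[CH:8]`. C6 bears the cyano group and C8 bears the hydrogen.

Now I join them. N2 goes to the substituted carbon C6. N3 goes to the carbon C8 that carries the hydrogen. The chain N2, N9, N3 is already linked, and C6 is already linked to C8, so a ring closes. I count its atoms in the product `N#CC[n:2]1[n:9][n:3][cH:8][c:6]1C#N`: three nitrogens and two carbons, a five-membered ring. The cyano group on C6 ends up next to the nitrogen that holds the cyanomethyl group. No bond is broken outright in the drawing. The alkyne's triple bond becomes a ring bond.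

That is the step. I need conventions before I touch an energy. Here they are: the level is B3LYP-D3(BJ)/def2-SVP in the gas phase and the energies are given in electronic energy, unless something else is named; a barrier is counted from the separated molecules.

The saddle point and the minima on both sides were optimised at that level. Every other level is a single point on those geometries. What is open? How high is the barrier at the geometry's own level? What does each of the other levels give for the same saddle point? Which way, and by how much, does each one differ from the starting value?

I begin at home, where the calculation finds a barrier in electronic energy above the separated molecules at B3LYP-D3(BJ)/def2-SVP in the gas phase that comes to 11.8 kcal/mol.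

I stay with this functional name and change the basis set. The first single point yields a barrier in electronic energy above the separated molecules at B3LYP-D3(BJ)/6-31G(d)//B3LYP-D3(BJ)/def2-SVP in the gas phase that comes to 10.8 kcal/mol. The second one comes out as a barrier in electronic energy above the separated molecules at B3LYP-D3(BJ)/def2-TZVP//B3LYP-D3(BJ)/def2-SVP in the gas phase that comes to 15.2 kcal/mol.

Next the other two names. One of them has a barrier in electronic energy above the separated molecules at M06-2X/6-311+G(d,p)//B3LYP-D3(BJ)/def2-SVP in the gas phase that comes to 17.3 kcal/mol. For the other I note a barrier in electronic energy above the separated molecules at ωB97X-D/def2-SVP//B3LYP-D3(BJ)/def2-SVP in the gas phase that comes to 15.7 kcal/mol.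

The reaction energy gets its own moment. At the geometry's own level the ring closure comes with a -71.0 kcal/mol reaction energy in electronic energy between the separate, relaxed molecules of the two sides at B3LYP-D3(BJ)/def2-SVP in the gas phase.

Now the shifts, in the same order of levels. Set against B3LYP-D3(BJ)/def2-SVP, B3LYP-D3(BJ)/def2-TZVP//B3LYP-D3(BJ)/def2-SVP raises the barrier, counted from the separated molecules, by 3.4 kcal/mol, both in electronic energy in the gas phase. Set against B3LYP-D3(BJ)/def2-SVP, M06-2X/6-311+G(d,p)//B3LYP-D3(BJ)/def2-SVP raises the barrier, counted from the separated molecules, by 5.5 kcal/mol, both in electronic energy in the gas phase. Set against B3LYP-D3(BJ)/def2-SVP, ωB97X-D/def2-SVP//B3LYP-D3(BJ)/def2-SVP raises the barrier, counted from the separated molecules, by 3.9 kcal/mol, both in electronic energy in the gas phase.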